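`c1ccc([C:9]#[N+:2][CH2-:4])cc1.CO[CH:8]=[CH2:6]`

A phenyl group sits on C9 and a methoxy group sits on C8 in `c1ccc([C:9]#[N+:2][CH2-:4])cc1.CO[CH:8]=[CH2:6]>>CO[C@H:8]1[C:9](c2ccccc2)=[N:2][CH2:4][CH2:6]1`. C9 is triple-bonded to N2, and N2 carries the positive charge. Next to N2 stands C4, a bare methylene carrying the negative charge. On the other molecule, C6 is a terminal methylene, double-bonded to C8. I pair the ends now. Two bonds form, C9-C8 and C4-C6, and C8-C6 drops to a single bond while C9-N2 drops to a double bond. The drawn product has a ring of five atoms.

As drawn, from left to right, this step is a 1,3-dipolar cycloaddition of a nitrile ylide to an alkene.

Before any number, I follow the forecaster's line. The forecaster reasoned that a very nucleophilic dipole would pair poorly with an electron-rich alkene. It also took C4 for the nucleophilic end, probably mistakenly, as in such a nitrile ylide that end is usually the nitrile carbon C9, and so it expected C4 to meet the nucleophilic end C6 in a less natural pairing. On the forecaster's view, both points should raise the barrier. The forecaster reasoned that the reactive dipole and its bare methylene end should hold that barrier in check. For the whole step, the forecaster reasoned that the dipole was a high-energy, charge-separated species. It argued that turning its pi framework and the alkene pi bond into two sigma bonds and a conjugated aryl imine would release a great deal of energy.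

I need a first number now. Energies are given in electronic energy at ωB97M-V/def2-TZVP//B3LYP-D3(BJ)/def2-SVP in the gas phase and a barrier is counted from the separated molecules, unless something else is named. The calculation finds a barrier that comes to 9.5 kcal/mol in electronic energy above the separated molecules at ωB97M-V/def2-TZVP//B3LYP-D3(BJ)/def2-SVP in the gas phase. The blind forecast of 11.0 kcal/mol for the barrier in electronic energy above the separated molecules at ωB97M-V/def2-TZVP//B3LYP-D3(BJ)/def2-SVP in the gas phase turned out 1.5 kcal/mol too high, which counts as a hit.

Next I move the zero. The two partners can also start as a complex. Counting that way, I get a barrier that comes to 14.2 kcal/mol in electronic energy above the complex of the two partners at ωB97M-V/def2-TZVP//B3LYP-D3(BJ)/def2-SVP in the gas phase. How far apart do the two zeros lie on the geometry's own method? Counted from the complex of the two partners the barrier in electronic energy at B3LYP-D3(BJ)/def2-SVP in the gas phase is 6.5 kcal/mol higher than counted from the separated molecules. The depth of the complex is no sharp number here: in a double-zeta basis close partners borrow each other's basis functions, and that lowers both the complex and the transition state by a few kcal/mol against the separated molecules.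

Now I hold the structures fixed and change the method. One set of structures, the saddle point and the minima on both sides as optimised at B3LYP-D3(BJ)/def2-SVP, gives a barrier in electronic energy above the separated molecules in the gas phase of 5.7 kcal/mol at B3LYP-D3(BJ)/def2-SVP, 11.8 kcal/mol at B3LYP/6-31G(d), 8.6 kcal/mol at M06-2X/6-311+G(d,p), 6.8 kcal/mol at PBE0-D3(BJ)/def2-TZVP and 9.5 kcal/mol at ωB97M-V/def2-TZVP. I take the shifts one by one. To begin, from B3LYP-D3(BJ)/def2-SVP to PBE0-D3(BJ)/def2-TZVP//B3LYP-D3(BJ)/def2-SVP the barrier, counted from the separated molecules, rises by 1.1 kcal/mol; both barriers are in electronic energy in the gas phase. Then, from B3LYP-D3(BJ)/def2-SVP to M06-2X/6-311+G(d,p)//B3LYP-D3(BJ)/def2-SVP the barrier, counted from the separated molecules, rises by 2.9 kcal/mol; both barriers are in electronic energy in the gas phase. And then, from B3LYP-D3(BJ)/def2-SVP to B3LYP/6-31G(d)//B3LYP-D3(BJ)/def2-SVP the barrier, counted from the separated molecules, rises by 6.1 kcal/mol; both barriers are in electronic energy in the gas phase.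

The continuum models come last. I start with one solvent. Going from the gas phase to a conductor-like polarizable continuum model of toluene at B3LYP-D3(BJ)/def2-SVP, in electronic energy, raises the barrier, counted from the separated molecules, by 1.3 kcal/mol, and going from the gas phase to the SMD (solvation model based on density) continuum model of toluene at B3LYP-D3(BJ)/def2-SVP, in electronic energy, raises the barrier, counted from the separated molecules, by 1.5 kcal/mol. I turn to the other solvent. Going from the gas phase to a conductor-like polarizable continuum model of acetonitrile at B3LYP-D3(BJ)/def2-SVP, in electronic energy, raises the barrier, counted from the separated molecules, by 2.3 kcal/mol, and going from the gas phase to the SMD (solvation model based on density) continuum model of acetonitrile at B3LYP-D3(BJ)/def2-SVP, in electronic energy, raises the barrier, counted from the separated molecules, by 2.4 kcal/mol.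

That leaves the place where the step leads. I note a reaction energy that comes to -60.8 kcal/mol in electronic energy between the minima at the two ends of the path at B3LYP-D3(BJ)/def2-SVP in the gas phase. I also note a reaction energy that comes to -68.5 kcal/mol in electronic energy between the minima at the two ends of the path at ωB97M-V/def2-TZVP//B3LYP-D3(BJ)/def2-SVP in the gas phase. The step shows a reaction energy that comes to -73.2 kcal/mol in electronic energy between the separate, relaxed molecules of the two sides at ωB97M-V/def2-TZVP//B3LYP-D3(BJ)/def2-SVP in the gas phase. The blind forecast of -58.0 kcal/mol for the reaction energy in electronic energy between the separate, relaxed molecules of the two sides at ωB97M-V/def2-TZVP//B3LYP-D3(BJ)/def2-SVP in the gas phase turned out 15.2 kcal/mol too high.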